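Notes on `O[C@@H]1[C@@H:3]2[O:1]C[C@H:7]12>>O[C@@H]1[C-:3]=[O+:1]C[CH2:7]1`, starting from the drawing: a hydroxyl group sits on the carbon bonded to both C3 and C7, the ring oxygen O1 sits on C3, and a methylene group links O1 to C7. The steps classed with this one are steps that start from one molecule, taken from two public data sets and computed anew; they share one pattern of bonds with it: a carbon-hydrogen bond forms, a carbon-carbon bond breaks, a carbon-hydrogen bond breaks and a carbon-oxygen single bond becomes a double bond. Membership goes by the changing bonds and by which of them share an atom, not by what else the molecule bears; the largest member has 10 non-hydrogen atoms.

The reactant `O[C@H]1[C@H:7]2C[O:1][C@@H:3]12` is a bicycle with five ring atoms, four carbons and one oxygen. C7-C3 is the bond its two rings share: on one side a three-membered ring of carbons closes through the hydroxyl-bearing carbon, and on the other a four-membered ring runs through C3, O1, the methylene carbon and C7. C3 carries O1, C7, the hydroxyl-bearing carbon and H3. C7 carries C3, the methylene carbon, the hydroxyl-bearing carbon and one unnamed hydrogen.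

In this step the C3-H3 bond breaks and the new C7-H3 bond forms. The C7-C3 bond breaks in the same step, and the O1-C3 bond rises to a double bond. The product `O[C@@H]1[C-:3]=[O+:1]C[CH2:7]1` is a single five-membered ring containing O1, with the hydroxyl-bearing carbon between C3 and C7. C3 now bears the double bond to O1, the bond to the hydroxyl-bearing carbon and a formal minus charge, O1 bears a formal plus charge, and C7 bears two hydrogens, the former H3 among them.

Both barriers count from the minimum at the reactant end of the path, at B3LYP-D3(BJ)/def2-SVP, with geometries and harmonic frequencies of that level, as an ideal gas at 298.15 K and 1 atm; in this class one molecule passes through the saddle point. A Gibbs free energy of activation adds to the electronic barrier the changes in zero-point energy, thermal enthalpy and, times minus the temperature, entropy. In electronic energy the barrier is 60.3 kcal/mol, in free energy 56.8 kcal/mol: this step's correction comes to -3.5 kcal/mol. By itself the entropy term is -0.1 kcal/mol: on one molecule's way to the saddle point, translation and nearly all rotation stay as they were. 199 of this class's steps give a median correction of -4.2 kcal/mol; their middle four fifths span -6.1 kcal/mol to -3.2 kcal/mol; the step told here lies inside that range. A margin of 1.9 kcal/mol around the electronic barrier less 4.2 kcal/mol took in at least four in five of these steps: keep it for a further step. Checked on this step itself: 56.1 kcal/mol from the rule, 56.8 kcal/mol from the calculation, a distance of 0.7 kcal/mol, inside the margin.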